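Here is our molecule on the board: `[cH:2]1cc(c[c:6]([F:9])[c:3]1-[c:7]1[c:10](ccc[c:8]1[F:1])[F:5])N1C(=O)c2c(N)ncnc2OCC1`. We start at the amino group on the pyrimidine ring, step across the fused seven-membered ring with its amide carbonyl, its ring oxygen and its ethylene bridge, and leave through the amide nitrogen onto a benzene ring. Opposite that nitrogen sits C3, which is bonded to C7 of a second benzene ring, and C7-C3 is the bond we watch. The motion is a turn about the bond that joins two aromatic rings, through the plane. Next to the axis, C10 bears a fluorine, C8 bears a fluorine, C6 bears a fluorine and C2 bears a hydrogen. In the flat form C10 lines up with C2, and C8 with C6. The neural network potential OrbMol v2 supplied the geometries and energies.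

The forecaster read the bond as joining a ring with fluorine on both flanks to a ring with fluorine on one flank and hydrogen on the other, and treated the system as a trifluorinated biaryl. In the flat form it pictured F1 pressed against F9 and F5 against H2, and it judged the fluorine pair the worse contact, with electron-rich atoms and near-parallel bond dipoles pushing apart. The side with F5 and H2 seemed milder, perhaps faintly attractive, yet still too tight with the rings in one plane. The forecaster reasoned that splaying angles at C3 and C7 and a stretch of the central bond would relieve part of the strain, keeping the barrier moderate. Overlap between the rings seemed too weak a pull toward flatness to beat these contacts, which pointed to a resting twist somewhat beyond that of a plain biaryl. It built its barrier by starting from the bare biaryl and adding a small increment for each fluorine-hydrogen contact and a larger one for the fluorine-fluorine contact, and it left the distant amide-bearing ring system passive and the perpendicular form as a low hump.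

Now we turn to what the calculation found, and we follow the ring planes first. The potential was fitted to ωB97M-V/def2-TZVPD. The angle between the two ring planes goes from about 60° before the turn to 0° at the saddle point and to about 55° after the turn. The guess for the twist at the start, 54°, lay about 6° too narrow. The scale is gas-phase electronic energy, from the first minimum. The path crests at a saddle point 15.5 kcal/mol above the start. The path began from one starting conformer. On the barrier the forecaster gave 7.0 kcal/mol, which is 8.5 kcal/mol too low. What do the edges of the rings look like at the crest? The dihedral angle C10-C7-C3-C6 is 180° at the saddle point. On the edge where C10 faces C2, the closest contact at the transition state is F5···H2 at 1.88 Å. At the saddle point, where C8 meets C6, F1···F9 is down to 2.29 Å. Then we check the hinge. At the transition state the angle C7-C3-C6 comes to 128°; it is 121° before the turn and 121° after the turn. C7-C3 moves from 1.48 Å before the turn to 1.51 Å at the saddle point and to 1.48 Å after the turn. The end lies at 0.4 kcal/mol against the start, which counts as level. One ring is symmetric about the axis in the drawing, so a turn in the opposite sense brings equivalent atoms together; it was not computed.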